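Begin at the reactant end of the path, before any bond has started to change. You have two separate molecules there, and the whole step, with its reacting atoms labelled, reads `COC(=O)[c:2]1c(=O)o[cH:7][cH:8][cH:5]1.FC(F)(F)C(F)(F)[CH:4]=[CH2:3]>>COC(=O)[C@@:2]12C(=O)O[C@@H:7]([CH:8]=[CH:5]1)[C@H:4](C(F)(F)C(F)(F)F)[CH2:3]2`. As drawn, from left to right, this step is a Diels-Alder reaction of a 2-pyrone with an alkene.

What is the ring partner made of? Look at the structure on the left: a six-membered ring of five carbons and one oxygen. One ring carbon carries a doubly bonded oxygen and stands beside the ring oxygen, so the ring contains a cyclic ester. The other four ring carbons are the labelled ones, and they run in the order C2, C5, C8, C7.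

What do these atoms carry? C2 bears a methyl ester group and has no hydrogen; its ring neighbours are C5 and the ring carbonyl carbon. C7 carries one hydrogen and is bonded directly to the ring oxygen. C5 and C8 carry one hydrogen each.

And the second molecule? It is an alkene with two different ends. C3 is a methylene end with two hydrogens. C4 carries one hydrogen and a pentafluoroethyl group, whose carbon bonded to C4 holds two fluorines while the outer carbon holds three.

Now, which bonds change? Two bonds form: C2-C3 and C7-C4. The methylene end thus joins the carbon with the ester group, and the carbon with the fluorinated group joins the carbon beside the ring oxygen. As drawn, no bond breaks. The existing bonds shift instead: C3-C4 drops to a single bond, C2-C5 drops to a single bond, C8-C7 drops to a single bond, and C5-C8 rises to a double bond.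

What stands at the other end of the path? A bridged bicyclic product, in which C2 and C7 are linked by three bridges of two atoms each. One bridge is C5 and C8, one is the ring carbonyl carbon and the ring oxygen, and one is C3 and C4. C2 now carries the ester group, the ring carbonyl carbon, C5 and C3. C7 carries its hydrogen, the ring oxygen, C8 and C4. C4 keeps its hydrogen and the pentafluoroethyl group.

At B3LYP-D3(BJ)/def2-SVP in the gas phase: electronic energies, counted from the complex of the two partners; a bond's progress is the share made of its change in Wiberg bond order between the path's two ends. This step's barrier is 23.7 kcal/mol and its reaction energy -18.0 kcal/mol. The saddle point has C2-C3 at 2.22 Å (bond order 0.37) and C7-C4 at 2.19 Å (bond order 0.38). On the mean the two forming bonds have come 40% of their way at the saddle point; the 181 steps of its class computed alike show a median of 40%, eight of ten between 37% and 43%: this step lies inside that span. These steps split at their median reaction energy, -14.4 kcal/mol: the more downhill half has its saddle points at a median of 40%, the other half at 41%: within a point of each other: in this class the two halves do not part; this step is of the more downhill half. Three classes, computed alike and ordered by their median reaction energies, each with that median and, behind it, the median of how far the bonds have come at its saddle points: 88 steps of the kind an allylboration of an aldehyde: -35.9 kcal/mol, 38%; this step's own class, 181 steps: -14.4 kcal/mol, 40%; 354 steps of the kind a four-electron ring opening of a 1-azetine: -6.3 kcal/mol, 47%. Eight of ten or more of the steps of this step's class keep within 3 points of its median; allow for as much on a next step of the class. At the more reliable ωB97M-V/def2-TZVP the median reaction energy for this step's class would be about -21 kcal/mol in place of -14.4 kcal/mol.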